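`c1ccc(/[N:5]=[CH:3]/[C:1]2=[C:6]([CH3:4])CCC2)cc1`

Start with the structures. C6 is a ring carbon and carries a methyl group, C4, and H4 is one of its hydrogens. C6 is double-bonded to C1, and both belong to a ring of five carbons. C1 carries the imine carbon C3. C3 is double-bonded to N5, and N5 bears a phenyl group. The reaction as drawn is `c1ccc(/[N:5]=[CH:3]/[C:1]2=[C:6]([CH3:4])CCC2)cc1>>c1ccc([NH:5]/[CH:3]=[C:1]2/CCC[C:6]2=[CH2:4])cc1`. The step drawn here, read from left to right, is a [1,5] sigmatropic shift of hydrogen from a methyl group, cis to the imine carbon and facing the lone pair of nitrogen, to the nitrogen of a 1-azadiene, giving a dienamine.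

Now the bonds, one at a time. H4-C4 breaks. H4-N5 forms. C4-C6 rises to a double bond, and C1-C3 rises to a double bond. C6-C1 drops to a single bond, and C3-N5 drops to a single bond. That settles the bookkeeping, and I move on.

The saddle point and the minima on both sides were optimised at B3LYP-D3(BJ)/def2-SVP in gas phase. Every other level here is a single point on those structures. Two questions stay open. How high is the barrier at each level? How far does each level stand from the geometry's own?

I begin with the geometry's own level. Here the level is B3LYP-D3(BJ)/def2-SVP in the gas phase, energies are told in electronic energy and a barrier is measured from the reactant at its lowest located minimum, save where something else is named. The step has a barrier of 28.8 kcal/mol at B3LYP-D3(BJ)/def2-SVP in the gas phase, in electronic energy, above the reactant at its lowest located minimum. The next single point brings a barrier of 32.9 kcal/mol at B3LYP-D3(BJ)/6-31G(d)//B3LYP-D3(BJ)/def2-SVP in the gas phase, in electronic energy, above the reactant at its lowest located minimum. I take the third level and find a barrier of 29.9 kcal/mol at B3LYP/def2-SVP//B3LYP-D3(BJ)/def2-SVP in the gas phase, in electronic energy, above the reactant at its lowest located minimum. The fourth level gives a barrier of 34.0 kcal/mol at B3LYP/6-31G(d)//B3LYP-D3(BJ)/def2-SVP in the gas phase, in electronic energy, above the reactant at its lowest located minimum. Now I turn to another functional, which gives a barrier of 29.1 kcal/mol at PBE0-D3(BJ)/def2-TZVP//B3LYP-D3(BJ)/def2-SVP in the gas phase, in electronic energy, above the reactant at its lowest located minimum. The last single point comes out at a barrier of 33.3 kcal/mol at ωB97M-V/def2-TZVP//B3LYP-D3(BJ)/def2-SVP in the gas phase, in electronic energy, above the reactant at its lowest located minimum.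

Now the reaction energies, in the same order. The geometry's own level has a 4.8 kcal/mol reaction energy at B3LYP-D3(BJ)/def2-SVP in the gas phase, in electronic energy, between the reactant and the product, each at its lowest located minimum. Next stands a 9.6 kcal/mol reaction energy at B3LYP-D3(BJ)/6-31G(d)//B3LYP-D3(BJ)/def2-SVP in the gas phase, in electronic energy, between the reactant and the product, each at its lowest located minimum. I write down a 5.7 kcal/mol reaction energy at B3LYP/def2-SVP//B3LYP-D3(BJ)/def2-SVP in the gas phase, in electronic energy, between the reactant and the product, each at its lowest located minimum. Then comes a 10.5 kcal/mol reaction energy at B3LYP/6-31G(d)//B3LYP-D3(BJ)/def2-SVP in the gas phase, in electronic energy, between the reactant and the product, each at its lowest located minimum. The calculation continues with a 5.8 kcal/mol reaction energy at PBE0-D3(BJ)/def2-TZVP//B3LYP-D3(BJ)/def2-SVP in the gas phase, in electronic energy, between the reactant and the product, each at its lowest located minimum. The list closes with a 6.8 kcal/mol reaction energy at ωB97M-V/def2-TZVP//B3LYP-D3(BJ)/def2-SVP in the gas phase, in electronic energy, between the reactant and the product, each at its lowest located minimum.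

That leaves the second question, so I go through the shifts level by level. In electronic energy in the gas phase, the change from B3LYP-D3(BJ)/def2-SVP to B3LYP-D3(BJ)/6-31G(d)//B3LYP-D3(BJ)/def2-SVP raises the barrier, counted from the reactant at its lowest located minimum, by 4.1 kcal/mol. I keep going: in electronic energy in the gas phase, the change from B3LYP-D3(BJ)/def2-SVP to B3LYP/def2-SVP//B3LYP-D3(BJ)/def2-SVP raises the barrier, counted from the reactant at its lowest located minimum, by 1.1 kcal/mol. For the fourth level, in electronic energy in the gas phase, the change from B3LYP-D3(BJ)/def2-SVP to B3LYP/6-31G(d)//B3LYP-D3(BJ)/def2-SVP raises the barrier, counted from the reactant at its lowest located minimum, by 5.2 kcal/mol. With the other functional, in electronic energy in the gas phase, the change from B3LYP-D3(BJ)/def2-SVP to PBE0-D3(BJ)/def2-TZVP//B3LYP-D3(BJ)/def2-SVP moves the barrier, counted from the reactant at its lowest located minimum, by 0.3 kcal/mol: the two values count as about the same. And for the last single point, in electronic energy in the gas phase, the change from B3LYP-D3(BJ)/def2-SVP to ωB97M-V/def2-TZVP//B3LYP-D3(BJ)/def2-SVP raises the barrier, counted from the reactant at its lowest located minimum, by 4.5 kcal/mol.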